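Let us begin at the reactant end of the path, where every bond is still as drawn. You are looking at `C=C(O)C(=C)/[CH:8]=[NH+:4]\[O-:7]`. Find the three atoms that matter. C8 is a carbon with one hydrogen, joined by a double bond to N4. N4 carries a hydrogen and a formal positive charge, and it holds O7, which carries the formal negative charge. The other substituent on C8 is a chain of carbon atoms with two terminal methylene groups and a hydroxyl group, and that chain is drawn the same on both sides of the arrow.

Now look at the product, `C=C(O)C(=C)[CH:8]1[O:7][NH:4]1`. What is new? O7 is bonded to C8 as well as to N4, so the product holds a ring of three atoms, and both formal charges are gone. One bond forms, C8-O7. C8-N4 drops to a single bond. The whole step is `C=C(O)C(=C)/[CH:8]=[NH+:4]\[O-:7]>>C=C(O)C(=C)[CH:8]1[O:7][NH:4]1`.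

That leaves you with questions which the drawings cannot settle. How high is the climb? Where on the path does the transition state lie? How long is C8-O7 there, and how does it go on closing toward the product?

Two conventions are needed for what comes next. For the bonds, bond orders are Wiberg bond orders in the IAO basis. For the energies, what follows is electronic energy at B3LYP-D3(BJ)/def2-SVP in the gas phase wherever nothing else is named, with each barrier counted from the minimum at the reactant end of the path.

Walk forward from the reactant end and keep your eye on the gap between C8 and O7. Where is the top? According to the calculation, the transition state lies at 2% of the stretch of the path in which the bonds change. The reacting atoms form a ring of three atoms there, the same C8, N4 and O7 that you picked out at the start. How do they stand at that place? The computed path shows that at 2% of the stretch of the path in which the bonds change the electronic energy at B3LYP-D3(BJ)/def2-SVP in the gas phase is 49.1 kcal/mol above the minimum at the reactant end of the path, with C8-O7 at 2.00 Å (bond order 0.36).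

From here you move on toward the product. What is there to watch? Still the same pair of atoms, C8 and O7, and beside them the energy. Take a place near the middle of the stretch, where at 51% of that stretch the energy is 36.6 kcal/mol, with C8-O7 at 1.75 Å (bond order 0.70).

And how many stages does the walk have? In the calculation, the path runs in one stage.

Back to the question about the climb. The path that you have just walked has a 49.1 kcal/mol barrier in electronic energy above the minimum at the reactant end of the path at B3LYP-D3(BJ)/def2-SVP in the gas phase. On the same geometries the second method gives a 45.7 kcal/mol barrier in electronic energy above the minimum at the reactant end of the path at ωB97M-V/def2-TZVP//B3LYP-D3(BJ)/def2-SVP in the gas phase.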